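What could a forecaster see here? Only the structures, the bonds that change, the level and the medium: no number of the calculation, no length and no energy. So begin with what the drawing offers, and ask of each later claim what would have to be known to test it. The step as drawn is `CN(C)C(=O)[C@@:5](C)([CH3:2])[Se@@:1](C)=[O:3]>>CN(C)C(=O)[C:5](C)=[CH2:2].C[Se:1][OH:3]`. As drawn, from left to right, this step is a selenoxide syn elimination.

On the left, C5 carries a methyl group, the dimethylamide group, the methyl carbon C2 and Se1. Se1 carries a methyl group of its own and O3. On the right, the former H2 sits on O3 and the amide stands on an alkene. Read off the drawing, H2-O3 forms, H2-C2 breaks, C5-Se1 breaks, Se1-O3 drops to a single bond, and C2-C5 rises to a double bond.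

The forecaster pictured O3 taking H2 from C2 in one concerted move with no intermediate. It reasoned that the amide carbonyl on C5 would conjugate with the forming double bond and lower the barrier. The forecaster thought that H2 on its plain methyl group would get no help from a neighbouring group. It expected the basic selenium-oxygen unit to drive the transfer. Locking the cyclic arrangement would cost some entropy, in the forecaster's view. The forecaster judged these points enough to name a figure for the barrier. For the saddle point, the forecaster pictured H2 between C2 and O3, with H2-C2 stretched and H2-O3 already formed. It reasoned that bond breaking and bond making would be fairly synchronous. The forecaster concluded that neither end of the path would dominate the geometry and that the transition state would be central.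

Each of those claims can be tested, so what has to be known? Distances come first, and they need a starting point. The reactant has H2-C2 at 1.11 Å at the reactant end of the path and C5-Se1 at 2.08 Å.

Where, then, does H2 stand at the saddle point? On the carbon side, the optimised structure has H2-C2 at 1.33 Å at the transition state. The forecast of 1.35 Å for H2-C2 is 0.02 Å longer than the calculated value and counts as a hit. On the oxygen side comes H2-O3 at 1.27 Å. The forecast of 1.30 Å for H2-O3 is 0.03 Å longer than the calculated value and counts as a hit. For comparison, the far end of the reaction shows H2-O3 at 0.99 Å at the product end of the path. And the bond to selenium? The saddle point has C5-Se1 at 2.49 Å at the transition state. For the placing of H2 relative to Se1, the structure has an angle H2-C2-C5-Se1 of -3° at the transition state.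

Is this structure a true saddle point, and what moves in it? The calculation finds a single imaginary frequency of 1136i cm-1. Within that mode, of the stretching of the three forming and breaking bonds in the imaginary mode, H2-O3 makes up 52%. For the third bond, of the stretching of the three forming and breaking bonds in the imaginary mode, C5-Se1 makes up 0%.

Distances alone leave a question open: how far has each bond come? The bond orders are of Wiberg's kind, in the IAO basis and the charges are IAO charges, at B3LYP-D3(BJ)/def2-SVP. The transition state carries a bond order of 0.41 for H2-O3 at the transition state and a bond order of 0.48 for H2-C2. Beside them stands a bond order of 1.31 for C2-C5. The bond order of H2-C2 at the transition state, 0.48, and that of C5-Se1, 0.44, are about the same. Measured against the two ends of the path, H2-O3 has made 52% of its change in bond order at the transition state, H2-C2 has made 47% of its change in bond order and C5-Se1 has made 42% of its change in bond order. The three forming and breaking bonds have made 47% of their change in bond order on average. Alongside this comes a synchronicity of 0.95 at the transition state. The blind forecast that the transition state would be central holds: the transition state is central. The path has a single stage.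

What happens to the charge on the selenium-oxygen pair? Se1 starts with a charge of 1.10 e on Se1 at the reactant end of the path and stands at a charge of 0.76 e on Se1 at the transition state. For O3, the two values are a charge of -0.86 e on O3 at the reactant end of the path and a charge of -0.71 e on O3 at the transition state.

That leaves the energies: where does the path end, and how high is the climb? What follows is free energy (harmonic, 1 atm) at ωB97M-V/def2-TZVP on geometries from B3LYP-D3(BJ)/def2-SVP in the gas phase wherever nothing else is named, with each barrier counted from the minimum at the reactant end of the path. The two ends of the path differ by a reaction energy in free energy (harmonic, 1 atm) between the minima at the two ends of the path at ωB97M-V/def2-TZVP//B3LYP-D3(BJ)/def2-SVP in the gas phase that comes to -16.1 kcal/mol. For the climb itself, the calculation arrives at a barrier in free energy (harmonic, 1 atm) above the minimum at the reactant end of the path at ωB97M-V/def2-TZVP//B3LYP-D3(BJ)/def2-SVP in the gas phase that comes to 17.9 kcal/mol. The blind forecast of 22.0 kcal/mol for the barrier in free energy (harmonic, 1 atm) above the minimum at the reactant end of the path at ωB97M-V/def2-TZVP//B3LYP-D3(BJ)/def2-SVP in the gas phase lies 4.1 kcal/mol over the calculated value.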